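How does the step `C[C:2]1(C)[N:8]=[N:3][C:5](CCC#N)(CCC#N)[S:7]1>>C[C:2](C)=[S+:7][C-:5](CCC#N)CCC#N.[N:8]#[N:3]` run, how high is its barrier, and what does its transition state look like?

The forecaster pictured one event in which the ring would give up dinitrogen and leave C2, S7 and C5 behind as the ylide. The step drawn here, read from left to right, is a loss of dinitrogen from a 2,5-dihydro-1,3,4-thiadiazole to a reactive thiocarbonyl ylide, which goes on to a thiirane in the Barton-Kellogg olefination.

Let us read the drawing slowly. The reactant is a five-membered ring. Going round it, C2 is bonded to N8, N8 to N3, N3 to C5, C5 to S7, and S7 back to C2. C2 carries two methyl groups, and C5 carries two cyanoethyl groups, each ending in a cyano group. N8 and N3 are joined by a double bond. On the product side the two nitrogens leave as a molecule of dinitrogen, with a triple bond between them. The two bonds that break are C2-N8 and N3-C5, and no bond forms between atoms that were apart. C2-S7 rises to a double bond in the drawing, and the product carries a positive charge on S7 and a negative charge on C5.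

Start with the height of the barrier. The forecaster argued that the stable dinitrogen molecule would supply the driving force. It reasoned that breaking two carbon-nitrogen single bonds would be the cost, with no new bond to compensate in the same step. It judged that such a fully substituted ring would lose dinitrogen on gentle warming, and it guessed a barrier to suit.

What about the two ends of the ring? The forecaster expected them to differ. Partial positive character should build up on C2, helped by its two methyl groups and the sulfur lone pair. The two cyanoethyl groups on C5 should suit the carbanionic end of the ylide. From this the forecaster concluded that C2-N8 would be the further stretched of the two at the transition state, with N3-C5 lagging. Both lengths would lie beyond a normal carbon-nitrogen single bond and short of full separation. The forecaster pictured the nitrogen-nitrogen bond partway from double to triple. It concluded that the transition state would be central, midway along the path.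

Now the calculation, and a word on its terms: the level is ωB97M-V/def2-TZVP//B3LYP-D3(BJ)/def2-SVP in the gas phase and the energies are given in free energy (harmonic, 1 M), unless something else is named; a barrier is counted from the reactant at its lowest located minimum. Set the two ends of the step side by side and the calculation arrives at a 0.8 kcal/mol reaction energy in free energy (harmonic, 1 M) between the separate, relaxed molecules of the two sides at ωB97M-V/def2-TZVP//B3LYP-D3(BJ)/def2-SVP in the gas phase. The climb between them comes out as a barrier of 33.0 kcal/mol in free energy (harmonic, 1 M) above the reactant at its lowest located minimum at ωB97M-V/def2-TZVP//B3LYP-D3(BJ)/def2-SVP in the gas phase. The blind forecast of 26.0 kcal/mol for the barrier in free energy (harmonic, 1 M) above the reactant at its lowest located minimum at ωB97M-V/def2-TZVP//B3LYP-D3(BJ)/def2-SVP in the gas phase lies 7.0 kcal/mol under the calculated value.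

On to the geometry. For the bond from C2 to N8, the path opens with C2-N8 at 1.48 Å at the reactant end of the path and arrives at C2-N8 at 2.05 Å at the transition state. The forecast of 2.15 Å for C2-N8 is 0.10 Å longer than the calculated value and counts as a hit. The other breaking bond, between N3 and C5, opens with N3-C5 at 1.49 Å at the reactant end of the path and arrives at N3-C5 at 2.09 Å at the transition state. The forecast of 1.95 Å for N3-C5 is 0.14 Å shorter than the calculated value and counts as a hit. Side by side, C2-N8 at the transition state, 2.05 Å, is shorter than N3-C5, 2.09 Å.

How far have the bonds come at that point? By bond order is meant the Wiberg bond order in the IAO basis, by charge the IAO charge, at B3LYP-D3(BJ)/def2-SVP. The departing nitrogens carry a bond order of 2.50 for N8-N3 at the transition state. Around sulfur the calculation has a bond order of 1.15 for C2-S7 and a bond order of 1.16 for C5-S7. The two breaking bonds show a bond order of 0.42 for C2-N8 and a bond order of 0.40 for N3-C5. C2-N8 has made 58% of its change in bond order, and N3-C5 has made 59% of its change in bond order. N3-C5 and C2-N8 are about equally far along at the transition state. The two breaking bonds have made 58% of their change in bond order on average at the transition state. The path has a single stage. The blind forecast that the transition state would be central holds: the transition state is central.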